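Read this step with me, starting from the groups on its reacting atoms: `[H]/N=[C:1]1\CN[C:3]1=O.[CH2:5]=[CH2:4]>>[H]/N=[C:1]1\CN[C:3](=O)[CH2:4][CH2:5]1`. By its class are meant the steps of two public data sets, computed anew, that share its pattern of bonds formed, broken and changed in order between the same elements. What do you see on the left? The first molecule is a four-membered lactam with an imine group right beside its carbonyl group. Its ring runs through C1, a methylene carbon, a nitrogen that carries one hydrogen, and C3. What sits on C1? It has a double bond to an exocyclic nitrogen that carries one hydrogen, and it has two ring neighbours: the methylene carbon and C3. And on C3? It has the carbonyl oxygen, the ring nitrogen and C1. The second molecule is ethylene: C4 and C5 are joined by a double bond, and each bears two hydrogens and no other group.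

Which bonds change? All four lie between carbon atoms. C4-C3 forms. C5-C1 forms. C3-C1 breaks, and this is the ring bond between the imine carbon and the carbonyl carbon. C4-C5 drops to a single bond. At the saddle point, the reacting atoms C1, C3, C4 and C5 form a ring of four atoms.

What is new in the product? It has a six-membered ring, in which the two carbons of ethylene now stand as methylene groups between C1 and C3. C1 keeps its imine group and now bears C5; C3 keeps its carbonyl group and now bears C4.

Counted from the separated molecules: electronic energies, gas phase, geometries from B3LYP-D3(BJ)/def2-SVP throughout. +1.1 kcal/mol: by so much this step's barrier moves from M06-2X/def2-TZVP, 68.8 kcal/mol, to ωB97M-V/def2-TZVP, 69.9 kcal/mol. That move has a median of +0.1 kcal/mol in its class (189 steps computed alike) and runs from -1.0 kcal/mol to +1.5 kcal/mol in eight of ten: this step lies inside that span. The class's median move, +0.1 kcal/mol, is small: what counts on a next step of this class computed alike is the allowance: the barrier at M06-2X/def2-TZVP with the median added came within 1.4 kcal/mol of the barrier at ωB97M-V/def2-TZVP in eight of ten or more of these steps. For this step the sum is 68.9 kcal/mol and the barrier at ωB97M-V/def2-TZVP 69.9 kcal/mol: 1.0 kcal/mol apart, within the allowance; with nothing added the two barriers lie 1.1 kcal/mol apart; this step is itself among the 189 steps counted.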